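What barrier does the step `c1[nH]c[c:4]([O:2][CH3:3])[n:8]1>>c1[nH]c[c:4]([O-:2])[n+:8]1[CH3:3]` have in two kinds of calculation, and what does its class allow for a next step? The bonds that change in this step: a carbon-nitrogen bond forms and a carbon-oxygen bond breaks; the members of its class, steps that start from one molecule, drawn from two public data sets and recomputed here, share this pattern. For the class it counts which bonds change and which of them share an atom, nothing else in the molecule; no member has more than 10 non-hydrogen atoms.

Between the labelled atoms, C3-N8 is the bond to be made and C3-O2 the bond to be broken. The reactant `[CH3:3][O:2][c:4]1c[nH]c[n:8]1` is an imidazole, a five-membered ring of three carbon atoms and two nitrogen atoms. One ring nitrogen bears a hydrogen; the other, N8, bears none and is bonded only to its two ring carbons, of which C4 is one. C4 carries the methoxy group through O2, and C3 is the methyl carbon of that group, with its three hydrogens. O2 thus stands between C3 and C4 in the reactant. O2 and N8 are both joined to C4, so the methyl group changes partner between two neighbours of one carbon atom. At the saddle point the reacting atoms C3, O2, C4 and N8 form a ring of four atoms. In the product `[CH3:3][n+:8]1c[nH]c[c:4]1[O-:2]` the new bond puts the methyl group on N8, which now carries a formal positive charge, while O2, bonded to C4 alone, carries a formal negative charge.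

On geometries from B3LYP-D3(BJ)/def2-SVP throughout: electronic energies in the gas phase, with barriers from the minimum at the reactant end of the path. This step's barrier is 67.7 kcal/mol at B3LYP-D3(BJ)/def2-SVP and 71.0 kcal/mol at ωB97M-V/def2-TZVP: it moves by +3.3 kcal/mol. Among the 120 steps of its class computed alike the median move is -0.6 kcal/mol; between -2.1 kcal/mol and +3.6 kcal/mol lie eight of ten: this step lies inside that span. Here the allowance outweighs the class's median move, -0.6 kcal/mol; take the barrier at B3LYP-D3(BJ)/def2-SVP of a next step computed alike and add the median of its class; the barrier at ωB97M-V/def2-TZVP should lie within 4.2 kcal/mol of that: eight of ten or more of the counted steps lay inside. Taken as it is, this step's barrier at B3LYP-D3(BJ)/def2-SVP misses the one at ωB97M-V/def2-TZVP by 3.3 kcal/mol; once the median is added the distance is 3.9 kcal/mol (the sum: 67.1 kcal/mol): within the allowance; on this step the median added makes the miss larger, not smaller. This step belongs to the 120 steps counted.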